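`c1ccc([N-:8][N+:9]#[CH:5])cc1.FC(F)(F)C[C:3]#[CH:1]>>FC(F)(F)C[c:3]1[n:8](-c2ccccc2)[n:9][cH:5][cH:1]1`

`c1ccc([N-:8][N+:9]#[CH:5])cc1.COC(=O)OC[C:3]#[CH:1]>>COC(=O)OC[c:3]1[n:8](-c2ccccc2)[n:9][cH:5][cH:1]1`

Taken from left to right as drawn, the one reaction is a 1,3-dipolar cycloaddition of a nitrile imine to an alkyne and so is the other.

Both reactions start from the same nitrile imine: a phenyl ring sits on N8, N8 is bonded to N9, and N9 is triple-bonded to C5, a carbon bearing one hydrogen. N8 carries the formal negative charge and N9 the formal positive one. The other molecule on the left-hand side is in each case a terminal alkyne, in which C1 bears one hydrogen and is triple-bonded to C3, and C3 is bonded to a methylene carbon. In the trifluoromethyl member that methylene carbon carries a trifluoromethyl group; in the methoxycarbonyloxy member it carries a methoxycarbonyloxy group, attached through oxygen. The right-hand side of each reaction is one molecule with a five-membered ring, running N8, N9, C5, C1, C3 and back to N8. Two bonds are new on that side, C5-C1 and N8-C3, and they close the ring. The triple bonds C5-N9 and C1-C3 are gone, each atom pair remaining linked as a ring bond, and the formal charges on N8 and N9 are gone too. On both sides the changed group stands one carbon away from C3: it is bonded to the methylene carbon, and that carbon is bonded to C3.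

Right-hand side less left-hand side, taken between the separate, relaxed molecules of the two sides: that is either member's reaction energy; the four reaction energies are computed at B3LYP-D3(BJ)/def2-SVP for the gas phase; lower means further towards the negative; at 1.0 kcal/mol or less apart, two reaction energies are too close to call; the four numbers rest on the structures optimised at B3LYP-D3(BJ)/def2-SVP, on which the harmonic frequencies are computed at the same level; each free energy is that of ideal gases at 1 atm and 298.15 K; a product that is one molecule has less free motion than the two reactants had, and only the free energy counts that loss of entropy.

The reaction energies in electronic energy are -109.5 kcal/mol (the trifluoromethyl member) and -112.0 kcal/mol (the methoxycarbonyloxy member); the two differ by 2.5 kcal/mol, with the methoxycarbonyloxy member the lower.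

In free energy the trifluoromethyl member shows a reaction energy of -89.0 kcal/mol, the methoxycarbonyloxy member one of -91.1 kcal/mol; the two differ by 2.1 kcal/mol, with the methoxycarbonyloxy member the lower.

The difference, the methoxycarbonyloxy member's reaction energy less the trifluoromethyl member's, is itself a reaction energy: that of a formal exchange, the methoxycarbonyloxy member's reaction run forwards and the trifluoromethyl member's run backwards.

From electronic energy to free energy, +20.5 kcal/mol is the shift of the trifluoromethyl member's reaction energy and +20.9 kcal/mol that of the methoxycarbonyloxy member's; the difference between the two changes by 0.4 kcal/mol, from -2.5 kcal/mol to -2.1 kcal/mol.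

From 136 reactions of this class 114 pairs were formed and counted: a reaction energy shifts by 19.5 kcal/mol in the median, a difference by 0.4 kcal/mol (sizes only); eight in ten differences change by 1.0 kcal/mol at most; a lower member is named in electronic energy in 87 pairs; in free energy that member stays lower in 83, gives way in 1, and the call is too close in 3; that count includes this pair.

On a further pair from this class, the difference in electronic energy serves as the estimate in free energy, to within 1.0 kcal/mol eight times out of ten; the lower member stays the lower in 83 of 87 pairs that can be ranked; the 0.4 kcal/mol of a difference compares with 19.5 kcal/mol for a reaction energy on its own: at least double; the accuracy of the harmonic treatment is not what these counts test.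

Carried over unchanged, this pair's difference would be off by 0.4 kcal/mol, within the 1.0 kcal/mol allowed; the ranking is the same both times: the methoxycarbonyloxy member lies lower in electronic energy and in free energy.

How often such an estimate holds was counted on some computed cases of the class; for further cases it may hold less often.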